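`OC[C:5](COC/[CH:1]=[CH:3]/[CH:6]=[CH2:7])=[CH2:4]`

Notes to self on the groups at the reacting atoms. C5 carries a hydroxymethyl group and a methylene that leads through the ether oxygen and a second methylene to C1. Its double-bond partner C4 is a bare terminal methylene. C1 opens a conjugated chain of C1, C3, C6 and C7, with double bonds at C3-C1 and C7-C6, and C7 is a bare methylene end as well.

As drawn: `OC[C:5](COC/[CH:1]=[CH:3]/[CH:6]=[CH2:7])=[CH2:4]>>OC[C@:5]12COC[C@@H:1]1[CH:3]=[CH:6][CH2:7][CH2:4]2`.

As drawn, from left to right, this step is an intramolecular Diels-Alder reaction.

Two bonds form, C7-C4 and C1-C5. C6-C3 rises to a double bond, and C7-C6, C3-C1 and C4-C5 each drop to a single bond. The product `OC[C@@]12CCC=C[C@H]1COC2` has a five-membered ring holding the ether oxygen, fused to a six-membered carbocycle. The transition state followed here is trans at the ring fusion.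

The forecaster reasoned that neither partner had an activating group. It inferred a barrier from the balance of that lack against the help of the tether. The forecaster argued that the tether would hold C1 and C5 close and would leave C7 and C4 free to lag. It thought that the bond to the more substituted C5 would be the more demanding one and would have to be paid for early. So C1-C5 should run ahead of C7-C4. The forecaster assumed no strong thermodynamic bias from polar groups, so the transition state should be central. The path should run in one stage.

Now the path itself. The setting, unless another is named: electronic energy, B3LYP-D3(BJ)/def2-SVP, the gas phase, with a barrier measured from the minimum at the reactant end of the path. For the bonds, the charges are IAO charges and the bond orders are of Wiberg's kind, in the IAO basis.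

The two bonds to watch are C7-C4 and C1-C5: once 3% of the stretch of the path in which the bonds change lies behind, the electronic energy at B3LYP-D3(BJ)/def2-SVP in the gas phase has come to 8.1 kcal/mol above the minimum at the reactant end of the path; C7-C4 measures 2.80 Å (bond order 0.06), C1-C5 measures 2.63 Å (0.06).

Where does the transition state lie?

The transition state is reached at 46% of the stretch of the path in which the bonds change. The blind forecast that the transition state would be central does not hold: the two forming bonds have made 35% of their change in bond order at the transition state, on average: by that measure (under 40% early, over 60% late) it is early; where it lies on the way, in per cent of the stretch, is another measure.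

And do C7-C4 and C1-C5 change together or one after the other?

At the transition state, C7-C4 and C1-C5 are about equally far along. C7-C4 reaches half of its change at 53% of the stretch of the path in which the bonds change, and C1-C5 reaches half of its change at 58% of that stretch. As to the sequence, the blind forecast that C1-C5 would change before C7-C4 along the path stays open: the calculation does not settle it.

The forecast that the path would run in one stage holds: the path has a single stage.

How high is the transition state?

The calculation puts the climb at a barrier that comes to 21.1 kcal/mol above the minimum at the reactant end of the path, in electronic energy at ωB97M-V/def2-TZVP//B3LYP-D3(BJ)/def2-SVP in the gas phase, and at a barrier that comes to 17.1 kcal/mol above the minimum at the reactant end of the path, in electronic energy at B3LYP-D3(BJ)/def2-SVP in the gas phase. The blind forecast of 23.0 kcal/mol for the barrier in electronic energy above the minimum at the reactant end of the path at B3LYP-D3(BJ)/def2-SVP in the gas phase was 5.9 kcal/mol too high.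

Back on the path, look at C7-C4 and C1-C5 again: once 76% of the stretch of the path in which the bonds change lies behind, the electronic energy at B3LYP-D3(BJ)/def2-SVP in the gas phase has come to 0.7 kcal/mol above the minimum at the reactant end of the path; C7-C4 measures 1.90 Å (bond order 0.83), C1-C5 measures 1.94 Å (0.71).

At 76% of that stretch the path is not yet at its end: the energy there lies 34.2 kcal/mol above the minimum at the product end of the path. The step has a reaction energy of -33.5 kcal/mol between the minima at the two ends of the path, in electronic energy at B3LYP-D3(BJ)/def2-SVP in the gas phase.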